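Begin with what the drawing alone can tell. In `C[C:5]#[N+:9][CH2-:1]` a methyl group sits on C5, C5 is triple-bonded to N9, and N9 carries the methylene end C1. The formal charges stand on this chain: plus on N9, minus on C1. In `C/[CH:6]=[CH:4]/C(F)(F)F` the double bond joins C6, which bears a methyl group, to C4, which bears the trifluoromethyl group. One question stays open: which end of the chain meets which end of the double bond?

Two answers exist. One is path 1, `C[C:5]#[N+:9][CH2-:1].C/[CH:6]=[CH:4]/C(F)(F)F>>C[C:5]1=[N:9][CH2:1][C@@H:4](C(F)(F)F)[C@@H:6]1C`, in which C5-C6 and C1-C4 form. The other is path 2, `C[C:5]#[N+:9][CH2-:1].C/[CH:6]=[CH:4]/C(F)(F)F>>C[C:5]1=[N:9][CH2:1][C@@H:6](C)[C@@H:4]1C(F)(F)F`, in which C5-C4 and C1-C6 form. On either path C4-C6 drops to a single bond and C5-N9 drops to a double bond. Each product, `C[C:5]1=[N:9][CH2:1][C@@H:4](C(F)(F)F)[C@@H:6]1C` and `C[C:5]1=[N:9][CH2:1][C@@H:6](C)[C@@H:4]1C(F)(F)F`, holds a five-membered ring. In the product of path 1 the carbon with the trifluoromethyl group lies next to the methylene carbon. In the product of path 2 that carbon lies next to C5, and C5 keeps its methyl group.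

A drawing carries no energies, and what has to be known is the barrier of each path. The forecaster reasoned that a bent chain would give C5 carbene-like character. The forecaster reasoned that C6 would carry the larger acceptor lobe and that C5 would prefer that site. The forecaster thought that C1 would then close onto C4. The forecaster argued that path 2 would push the trifluoromethyl group against the methyl group on C5. The forecaster expected that path 1 would have the lower barrier.

Unless something else is named, barriers are counted from the separated molecules and given in electronic energy, in the gas phase, at ωB97M-V/def2-TZVP//B3LYP-D3(BJ)/def2-SVP. The blind forecast that path 1 would have the lower barrier does not hold: the barrier in electronic energy above the separated molecules at ωB97M-V/def2-TZVP//B3LYP-D3(BJ)/def2-SVP in the gas phase on path 1, 2.9 kcal/mol, and that on path 2, 3.1 kcal/mol, are about the same.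

How wide is the gap between the two? Stated on its own, the barrier in electronic energy above the separated molecules at ωB97M-V/def2-TZVP//B3LYP-D3(BJ)/def2-SVP in the gas phase of path 2 and that of path 1 lie 0.2 kcal/mol apart, which counts as about the same. Path 1 and path 2 lie too close to name a winner.

Can the transition states themselves be told apart? Bonds and charges need a yardstick here: charges are IAO charges and bond orders are Wiberg bond orders in the IAO basis, at B3LYP-D3(BJ)/def2-SVP. Where do the saddle points stand on the way from the separated molecules to the ring? The transition state is early in both paths.

Each new bond can then be asked about separately. For the first orientation, C5-C6 stands at 24% of its change in bond order at the transition state of path 1, and C1-C4 stands at 19% of its change in bond order. For the second, C5-C4 stands at 20% of its change in bond order at the transition state of path 2, and C1-C6 stands at 23% of its change in bond order. Does one bond of path 2 run ahead of its partner? C1-C6 and C5-C4 are about equally far along at the transition state of path 2.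

Charge is the next thing to check, beginning with the two ends of the chain that forms the new bonds. At those ends, the two paths are about the same in the charge on C5 and the charge on C1, all at the transition state. The carbons of the former double bond remain. The calculation has C6 with a charge of -0.10 e at the transition state of path 1 beside C4 with a charge of -0.26 e. The other orientation comes with C4 with a charge of -0.23 e at the transition state of path 2 beside C6 with a charge of -0.13 e.

What of the far end of each path, where the rings are complete? Setting the two products side by side, the reaction energy in electronic energy between the separate, relaxed molecules of the two sides at ωB97M-V/def2-TZVP//B3LYP-D3(BJ)/def2-SVP in the gas phase on path 1, -80.1 kcal/mol, is lower than that on path 2, -78.8 kcal/mol.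

A sceptic also asks how far the barriers hang on the method that supplied the geometries. The barrier in electronic energy above the separated molecules at B3LYP-D3(BJ)/def2-SVP in the gas phase on path 1, -0.2 kcal/mol, and that on path 2, -0.3 kcal/mol, are about the same.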